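Question: which bonds have to be made and broken in `C1COC([C@H:8]2[O:9][O:6][O:4][CH2:7]2)O1>>[O+:4]([O-:6])=[CH2:7].C1COC([CH:8]=[O:9])O1`, and what does each reacting atom bear on the product side? As drawn, from left to right, this step is a cycloreversion of a primary ozonide to a carbonyl oxide and a carbonyl compound. C7-C8 and O6-O9 have to break, and no new pair of atoms is joined. The reactant holds a five-membered ring of C7, C8, O9, O6 and O4, in which three oxygen atoms run in a chain from C8 to C7. C7 is a methylene carbon. C8 bears one hydrogen and a second five-membered ring, attached through its carbon that lies between two oxygen atoms. No atom of the reactant carries a formal charge. Two molecules leave the ring: the carbonyl oxide `[CH2:7]=[O+:4][O-:6]` and the carbonyl compound `[O:9]=[CH:8]C1OCCO1`. In the carbonyl oxide, C7-O4 rises to a double bond, O4 carries a formal positive charge, and the terminal O6 carries a formal negative charge. In the carbonyl compound, O9-C8 rises to a double bond, and C8 is now a formyl carbon on the second ring. Counted from the reactant at its lowest located minimum: electronic energies, gas phase, geometries from B3LYP-D3(BJ)/def2-SVP throughout. 17.1 kcal/mol at B3LYP/def2-SVP, 17.9 kcal/mol at B3LYP-D3(BJ)/def2-SVP: this step's barrier moves by +0.8 kcal/mol between the two. Eight of ten of the 31 steps of its class computed alike show a move between -0.8 kcal/mol and +0.1 kcal/mol, with a median of -0.3 kcal/mol: this step lies over the upper end of that span. The class's median move, -0.3 kcal/mol, is small: what counts on a next step of this class computed alike is the allowance: the barrier at B3LYP/def2-SVP with the median added came within 0.5 kcal/mol of the barrier at B3LYP-D3(BJ)/def2-SVP in eight of ten or more of these steps. With nothing added this step's barriers at B3LYP/def2-SVP and at B3LYP-D3(BJ)/def2-SVP lie 0.8 kcal/mol apart; the sum with the median, 16.8 kcal/mol, is 1.1 kcal/mol off, outside the allowance; on this step the median added makes the miss larger, not smaller. The 31 steps counted include this step.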